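`C=[CH:7][CH:2]=[C:5]=N`

The bonds to be made and broken, C5-H7 and C7-H7, stand in the labelled reaction `C=[CH:7][CH:2]=[C:5]=N>>[H]/N=[CH:5]/[CH:2]=[C:7]=C`. What changes in this step is this: a carbon-hydrogen bond forms, a carbon-hydrogen bond breaks, a carbon-carbon single bond becomes a double bond and a carbon-carbon double bond becomes a single bond; the class of this step holds steps that start from one molecule, taken from a public data set and computed anew, that share one pattern of such changes with it. Of a structure only the changing bonds, and which of them have an atom in common, decide on membership; 8 non-hydrogen atoms is the largest member's size. The reactant is an open chain of four carbons and one nitrogen. At one end lies a methylene carbon, double-bonded to C7. C7 carries H7 and is joined by a single bond to C2, which carries one hydrogen of its own. C2 is double-bonded to C5, and C5 carries no hydrogen and is double-bonded to a nitrogen bearing one hydrogen; C2, C5 and that nitrogen make up a ketenimine unit. C7 and C5 are not bonded to each other: both are neighbours of C2, and H7 has to pass from one to the other across that centre. C7-H7 breaks on one side of C2 and C5-H7 forms on the other. C2-C7 rises to a double bond, and C2-C5 drops to a single bond. In the product, an imine joined to an allene unit, C7 bears no hydrogen and stands between two double bonds, one to the methylene end and one to C2, while C5 bears the former H7 and a double bond to the nitrogen. At the saddle point the reacting atoms C2, C5, C7 and H7 form a ring of four atoms. The geometries come from B3LYP-D3(BJ)/def2-SVP; the barriers, electronic energies in the gas phase, count from the minimum at the reactant end of the path. This step's barrier reads 69.5 kcal/mol at B3LYP-D3(BJ)/def2-SVP and 73.1 kcal/mol at ωB97M-V/def2-TZVP, a move by +3.6 kcal/mol. The class's own record, 194 steps computed alike: a median move of +2.6 kcal/mol, eight of ten from +1.6 kcal/mol to +4.5 kcal/mol: this step lies inside that span. For a next step of this class computed alike, add the class's median to its barrier at B3LYP-D3(BJ)/def2-SVP and allow 1.9 kcal/mol either way for the barrier at ωB97M-V/def2-TZVP: of the steps counted, eight of ten or more bear that out. Taken as it is, this step's barrier at B3LYP-D3(BJ)/def2-SVP misses the one at ωB97M-V/def2-TZVP by 3.6 kcal/mol; once the median is added the distance is 1.0 kcal/mol (the sum: 72.1 kcal/mol): within the allowance. This step belongs to the 194 steps counted.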